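`C=[CH:3][N:6](C)C.N/[CH:2]=[CH:9]\O`

Two small alkenes meet in this step, and heteroatoms sit directly on the carbons that react. In one partner C3 carries the dimethylamino nitrogen N6 as well as a methylene end. In the other, C2 and C9 are joined by the double bond, with an amino group on C2 and a hydroxyl group on C9. The reaction as drawn is `C=[CH:3][N:6](C)C.N/[CH:2]=[CH:9]\O>>C=[CH:3][CH:2](N)[CH:9](O)[N:6](C)C`.

Reading across the arrow fixes what has to happen. C3-C2 forms, N6-C9 forms, N6-C3 breaks, and C9-C2 drops to a single bond. The dimethylamino group thus moves from C3 to C9, and the two carbon skeletons join at C3 and C2. As drawn, C2 keeps its amino group and C9 keeps its hydroxyl group, so C9 ends up bearing both oxygen and N6. The double bond to the methylene end of C3 stands on both sides of the arrow. In the transition state the reacting atoms form a ring of four atoms: C3, C2, C9 and N6.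

From the structures alone, one would expect such a reorganisation to be costly. The forecaster reasoned that a four-centred joining of two alkenes would overlap poorly. It assumed that two electron-rich partners would offer no strong pairing to ease the joining of C3 to C2. It thought that conjugation of the nitrogen lone pair with the vinyl group would make N6-C3 expensive to break. It judged that a carbon bearing both hydroxyl and dimethylamino groups would repay this poorly. The forecaster concluded that the step would be costly to climb.

On the sequence, it reasoned that C3-C2 would begin to change before N6-C3, with the transfer of nitrogen coming behind it. That should give a late transition state with the carbon-carbon bond largely formed. The forecaster concluded that the path would run in two stages through a single saddle point.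

Now to the calculation, where what follows is electronic energy at B3LYP-D3(BJ)/def2-SVP in the gas phase wherever nothing else is named, with each barrier counted from the complex of the two partners. Bond orders are Wiberg bond orders in the IAO basis.

How high does the saddle point stand? The calculation gives a 56.0 kcal/mol barrier in electronic energy above the complex of the two partners at B3LYP-D3(BJ)/def2-SVP in the gas phase. Beside it stands a 59.4 kcal/mol barrier in electronic energy above the complex of the two partners at ωB97M-V/def2-TZVP//B3LYP-D3(BJ)/def2-SVP in the gas phase. On the height of the climb, the blind forecast of 42.0 kcal/mol for the barrier in electronic energy above the complex of the two partners at B3LYP-D3(BJ)/def2-SVP in the gas phase came out 14.0 kcal/mol too low.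

Where on the path does the saddle point lie? The transition state comes at 39% of the stretch of the path in which the bonds change. The blind forecast that the transition state would be late does not hold: judged by how far the bond changes have come, the transition state is central. C3-C2 is further along than N6-C9 at the transition state. At the transition state, C3-C2 is further along than N6-C3.

What there is to look at in the ring of four atoms is the pair of new bonds and the old bond to nitrogen: at 51% of the stretch of the path in which the bonds change the electronic energy at B3LYP-D3(BJ)/def2-SVP in the gas phase is 53.0 kcal/mol above the complex of the two partners, with C3-C2 at 1.69 Å (bond order 0.77), N6-C9 at 1.84 Å (0.60), N6-C3 at 1.58 Å (0.80).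

Do the bonds change together, or one after the other? C3-C2 is half changed at 33% of the stretch of the path in which the bonds change, N6-C9 is half changed at 45% of that stretch, and N6-C3 is half changed at 64% of that stretch. As for the sequence, the blind forecast that C3-C2 would change before N6-C3 along the path holds: along the path C3-C2 changes before N6-C3. The forecast that the path would run in two stages does not hold: along the path the bonds change in one stage.

Next in view are the same three bonds: at 99% of the stretch of the path in which the bonds change the electronic energy at B3LYP-D3(BJ)/def2-SVP in the gas phase is 11.4 kcal/mol above the complex of the two partners, with C3-C2 at 1.52 Å (bond order 0.99), N6-C9 at 1.48 Å (0.93), N6-C3 at 2.23 Å (0.10). The point at 99% of that stretch is not the path's end: its energy stands 18.4 kcal/mol above the minimum at the product end of the path. The step has a reaction energy in electronic energy between the minima at the two ends of the path at B3LYP-D3(BJ)/def2-SVP in the gas phase that comes to -7.0 kcal/mol.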